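`[BH3-:6][NH3+:1].COC[C:5](C1OCCO1)=[O:9]>>[BH2:6][NH2:1].COC[C@@H:5](C1OCCO1)[OH:9]`

`[BH3-:6][NH3+:1].COC[C:5](c1ccncc1)=[O:9]>>[BH2:6][NH2:1].COC[C@@H:5](c1ccncc1)[OH:9]`

The two reactions shown share their class: either one, taken from left to right as drawn, is a transfer of two hydrogens from an amine borane to a carbonyl group.

Same in both: the 1,3-dioxolan-2-yl member and the 4-pyridyl member each start from the amine borane, with B6 bonded to N1, plus a carbonyl compound whose carbonyl carbon C5 bears O9 and a methoxymethyl group. On the left-hand side, H1 sits on N1, H6 sits on B6, and C5 has a double bond to O9. The right-hand side of each again holds two molecules. One consists of B6 and N1, each with two hydrogens. The other is an alcohol, where C5 is a drawn stereocentre carrying the former H6 and a hydroxyl group made of O9 and the former H1.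

New on the right: H1-O9 and H6-C5. Gone: H1-N1 and B6-H6. C5-O9 drops to a single bond.

Now the one changed group. In the 1,3-dioxolan-2-yl member it is a saturated five-membered ring with two oxygens, joined through the ring carbon between them. In the 4-pyridyl member it is a six-membered ring with one nitrogen, joined through the carbon opposite that nitrogen. C5 carries this group on both sides, and C5 is one of the atoms whose bonds change.

Reactants and products keep the structures optimised at B3LYP-D3(BJ)/def2-SVP, where their harmonic frequencies are computed as well; a difference of 1.0 kcal/mol or less is too close to call; above that, the lower reaction energy is the more negative or less positive one; only the kind of energy changes; level and medium stay B3LYP-D3(BJ)/def2-SVP and the gas phase; right-hand side less left-hand side, taken between the separate, relaxed molecules of the two sides: that is either member's reaction energy; each free energy is that of ideal gases at 1 atm and 298.15 K.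

The 1,3-dioxolan-2-yl member has a reaction energy of -25.5 kcal/mol in electronic energy, the 4-pyridyl member one of -21.5 kcal/mol: the 1,3-dioxolan-2-yl member is lower in reaction energy by 4.0 kcal/mol.

The 1,3-dioxolan-2-yl member's reaction energy in free energy amounts to -24.2 kcal/mol, the 4-pyridyl member's to -20.1 kcal/mol: a difference of 4.1 kcal/mol, and the 1,3-dioxolan-2-yl member lies lower.

Run the 4-pyridyl member's reaction forwards and the 1,3-dioxolan-2-yl member's backwards, on paper: the energy of that exchange is the 4-pyridyl member's reaction energy less the 1,3-dioxolan-2-yl member's.

The step from electronic energy to free energy changes the reaction energy of the 1,3-dioxolan-2-yl member by +1.3 kcal/mol and that of the 4-pyridyl member by +1.4 kcal/mol; the difference was +4.0 kcal/mol and becomes +4.1 kcal/mol: a change of 0.1 kcal/mol.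

In this class, where 271 pairs of 249 reactions are counted, the median sizes are 2.0 kcal/mol for the shift of a reaction energy and 0.4 kcal/mol for the change of a difference; in eight pairs out of ten the change stays at 0.8 kcal/mol or less; for the 198 pairs that can be ranked in electronic energy, the ranking in free energy is the same in 184, reversed in none and too close to call in 14; this pair is part of that count.

On a further pair from this class, take the difference as it stands in electronic energy and use that value in free energy: eight pairs out of ten stay within 0.8 kcal/mol; in 184 of the 198 ranked pairs the lower member stays the same; one reaction energy alone shifts by 2.0 kcal/mol in the median, at least double the 0.4 kcal/mol of a difference; what is measured is the change of the kind of energy, not the error of the harmonic treatment.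

This pair's own difference changes by 0.1 kcal/mol between the two settings, within the rule's 0.8 kcal/mol; in electronic energy as in free energy, the lower reaction energy belongs to the 1,3-dioxolan-2-yl member.

How often such an estimate holds was counted on some computed cases of the class; for further cases it may hold less often.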